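Start with what sits on the reacting atoms, in the reaction as drawn: `C[Si](C)(C)Oc1ccc[c:5]([N+:7]#[C-:9])c1>>C[Si](C)(C)Oc1ccc[c:5]([C:9]#[N:7])c1`. As drawn, from left to right, this step is a rearrangement of an isocyanide to a nitrile.

What do you see on the left? You see a benzene ring with two substituents, and the ring is six-membered on both sides of the arrow. The first substituent is the isocyanide group: C5, a ring carbon, bears N7, and a triple bond joins N7 to the terminal carbon C9. Look at the formal charges, plus on N7 and minus on C9. What else does C9 carry? Nothing: it has N7 as its one neighbour, and it bears no hydrogen. What stands next to C5? Two ring carbons, each with a hydrogen as drawn.

The second substituent is a trimethylsilyloxy group: an oxygen on the ring, and on that oxygen a silicon with three methyl groups. Where does it stand? It is meta to the isocyanide group, with one ring carbon between C5 and the carbon that bears the oxygen. You will find this group neither on a reacting atom nor on a ring carbon adjacent to C5.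

Which atoms take part, then? Three of them: C5, N7 and C9. Which bonds change? Two: C5-C9 forms, and C5-N7 breaks. No hydrogen appears among the changing bonds, and the silicon-oxygen bond stands on both sides as drawn. Count the molecules too: there is one on the left and one on the right, with the same atoms in each.

What is new on the right? C5 now bears C9, and C9 carries N7 as the terminal atom through a triple bond. This cyano group shows no formal charges.

B3LYP-D3(BJ)/def2-SVP for energies, geometries and harmonic frequencies alike, an ideal gas at 298.15 K and 1 atm; in this class one molecule passes through the saddle point, and barriers count from the reactant at its lowest located minimum. Added here are the changes in zero-point energy and thermal enthalpy and the entropy term, which is minus the temperature times the change in entropy. This reaction's barrier: 42.1 kcal/mol in electronic energy, 40.6 kcal/mol in free energy; the correction is -1.5 kcal/mol. 192 reactions counted for the class: a median correction of -1.5 kcal/mol, four in five between -1.9 kcal/mol and -1.3 kcal/mol; here it lies inside that range. For a further reaction of the class: its electronic barrier less 1.5 kcal/mol, margin 0.4 kcal/mol: enough in at least four of five counted reactions. For this reaction the median correction gives 40.6 kcal/mol, the computed barrier 40.6 kcal/mol: a gap of 0.0 kcal/mol, inside the margin.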